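`Fc1cccc([C:4]#[N+:2][O-:8])c1.FC(F)(F)[C:9]#[CH:3]>>Fc1cccc(-[c:4]2[n:2][o:8][c:9](C(F)(F)F)[cH:3]2)c1`

`Fc1cccc([C:4]#[N+:2][O-:8])c1.CO[C:9]#[CH:3]>>CO[c:9]1[o:8][n:2][c:4](-c2cccc(F)c2)[cH:3]1`

As drawn, from left to right, either reaction is a 1,3-dipolar cycloaddition of a nitrile oxide to an alkyne.

Same in both: the nitrile oxide, and which atoms pair up. Its chain runs C4, N2, O8, with a triple bond C4-N2, a single bond N2-O8, a formal plus charge on N2 and a formal minus charge on O8. C4 carries a benzene ring, and that ring has a fluorine meta to the ring carbon bound to C4. The partner in each case is a terminal alkyne with the triple bond C3-C9 and the hydrogen on C3. The new bonds are the same pair in both: C4-C3 forms and O8-C9 forms. As drawn, nothing breaks: N2-O8, C4-N2 and C3-C9 all stay as links of the new ring, which has five atoms, C4, N2, O8, C9 and C3.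

The one change is the group on C9. In the trifluoromethyl member, C9 carries the trifluoromethyl group, bound through its carbon. In the methoxy member, C9 carries the methoxy group, bound through its oxygen. So the varied group stands directly on an atom that gains a bond, O8-C9, and C3 is its neighbour. The trifluoromethyl member gives an isoxazole with the fluorophenyl ring on C4, hydrogen on C3 and the trifluoromethyl group on C9. The methoxy member gives the isoxazole with the methoxy group on C9 in that place.

Which barrier is the lower is said only for gaps over 1.0 kcal/mol; both members' barriers are counted from the separated molecules; one set of geometries, from B3LYP-D3(BJ)/def2-SVP, serves both levels; every barrier below is an electronic energy in the gas phase.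

At B3LYP-D3(BJ)/def2-SVP the barrier is 9.0 kcal/mol for the trifluoromethyl member and 7.9 kcal/mol for the methoxy member; the methoxy member's is the lower by 1.1 kcal/mol.

For the trifluoromethyl member the barrier at ωB97M-V/def2-TZVP is 12.8 kcal/mol, for the methoxy member it is 13.3 kcal/mol; at 0.5 kcal/mol apart the two are too close to call.

The barriers move by +3.8 kcal/mol for the trifluoromethyl member and by +5.4 kcal/mol for the methoxy member between B3LYP-D3(BJ)/def2-SVP and ωB97M-V/def2-TZVP; with its sign, as the methoxy member's barrier less the trifluoromethyl member's, the gap reads -1.1 kcal/mol and then +0.5 kcal/mol: a move of 1.6 kcal/mol.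

Over 244 counted pairs, made of 171 reactions of this class, a barrier's move has a median size of 4.2 kcal/mol, a gap's move one of 0.3 kcal/mol, and eight of ten gaps move by no more than 0.8 kcal/mol; the order that is called at B3LYP-D3(BJ)/def2-SVP, in 130 pairs, stands at ωB97M-V/def2-TZVP in 113, is turned round in none and is too close to call in 17; this pair is one of those counted.

If a further pair of this class is in question, carry the gap over from B3LYP-D3(BJ)/def2-SVP to ωB97M-V/def2-TZVP unchanged and allow 0.8 kcal/mol, which covers eight cases of ten; a barrier by itself moves by 4.2 kcal/mol in the median, at least twice as far as a gap (0.3 kcal/mol); what is counted is what the change of level does to a pair's gap, not the error of either level.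

Worked on this pair: a move of 1.6 kcal/mol, beyond the allowance of 0.8 kcal/mol; the order of the two is called at B3LYP-D3(BJ)/def2-SVP and too close to call at ωB97M-V/def2-TZVP.

How often such an estimate holds was counted on some computed cases of the class; for further cases it may hold less often.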